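The ring of atoms in which the bonds change can be traced through the labels of the reaction as drawn, `COC(=O)[C:6](C(C)=O)=[N+:9]=[N-:5].C[C:1]#[C:2]CC#N>>COC(=O)[C@:6]1(C(C)=O)[N:9]=[N:5][C:1](C)=[C:2]1CC#N`. At the saddle point the reacting atoms form a ring of five atoms: C6, N9, N5, C1 and C2. Now the structures. C6 carries the ester group and the acetyl group and is joined to N9, and N9 is joined to the terminal nitrogen N5. Across the alkyne, C1 bears a methyl group, and C2 bears a methylene carrying the cyano group. Two bonds form: C6-C2 and N5-C1. C6-N9 drops to a single bond. C2-C1, drawn triple on the left, is drawn double in the product, and N9-N5 is also drawn double there. The step drawn here, read from left to right, is a 1,3-dipolar cycloaddition of a diazo compound to an alkyne.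

The saddle point and the minima on both sides were optimised at B3LYP-D3(BJ)/def2-SVP, and every other level here is a single point on those geometries. A sceptic wants two things at once: how high is the barrier, and how much of that number belongs to the level? The setting, unless another is named: electronic energy, B3LYP-D3(BJ)/def2-SVP, the gas phase, with a barrier measured from the separated molecules. For the climb to the saddle point, the calculation gives a 17.5 kcal/mol barrier in electronic energy above the separated molecules at B3LYP-D3(BJ)/def2-SVP in the gas phase. What separates the two sides of the step? They stand apart by a reaction energy of -42.4 kcal/mol in electronic energy between the separate, relaxed molecules of the two sides at B3LYP-D3(BJ)/def2-SVP in the gas phase.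

Now test these numbers. What happens if the functional stays and the basis set is exchanged? The single points at the next level bring a 16.1 kcal/mol barrier in electronic energy above the separated molecules at B3LYP-D3(BJ)/6-31G(d)//B3LYP-D3(BJ)/def2-SVP in the gas phase. Put against the geometry's own level, going from B3LYP-D3(BJ)/def2-SVP to B3LYP-D3(BJ)/6-31G(d)//B3LYP-D3(BJ)/def2-SVP, in electronic energy in the gas phase, lowers the barrier, counted from the separated molecules, by 1.4 kcal/mol. What of the two sides of the step? Their separation is a reaction energy of -44.8 kcal/mol in electronic energy between the separate, relaxed molecules of the two sides at B3LYP-D3(BJ)/6-31G(d)//B3LYP-D3(BJ)/def2-SVP in the gas phase.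

One test remains, and it is a harder one: what if functional and basis set are both exchanged? The single points now bring a 24.7 kcal/mol barrier in electronic energy above the separated molecules at M06-2X/6-311+G(d,p)//B3LYP-D3(BJ)/def2-SVP in the gas phase. Against the geometry's own level, going from B3LYP-D3(BJ)/def2-SVP to M06-2X/6-311+G(d,p)//B3LYP-D3(BJ)/def2-SVP, in electronic energy in the gas phase, raises the barrier, counted from the separated molecules, by 7.2 kcal/mol. The last thing to ask for is the energy between the two sides, and here it stands at a reaction energy of -39.9 kcal/mol in electronic energy between the separate, relaxed molecules of the two sides at M06-2X/6-311+G(d,p)//B3LYP-D3(BJ)/def2-SVP in the gas phase.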